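`C[N-:7][N+:8]#[C:6]C(F)(F)F.Fc1ccccc1C[C:5]#[CH:2]`

Two bonds have to be made here, C6-C2 and N7-C5: `C[N-:7][N+:8]#[C:6]C(F)(F)F.Fc1ccccc1C[C:5]#[CH:2]>>C[n:7]1[n:8][c:6](C(F)(F)F)[cH:2][c:5]1Cc1ccccc1F`. The step drawn here, read from left to right, is a 1,3-dipolar cycloaddition of a nitrile imine to an alkyne. What are you looking at on the left? One molecule is the nitrile imine, a chain of three atoms: C6, N8 and N7. C6 is joined to N8 by a triple bond and carries a trifluoromethyl group. N8 bears the formal positive charge. N7 bears the formal negative charge and a methyl group. And the other molecule? It is a terminal alkyne: C2 and C5 share a triple bond, C2 carries a hydrogen, and C5 carries a methylene group. That methylene group leads to a benzene ring with a fluorine on the ring carbon next to the point of attachment. Which ends are joined? C6, the carbon with the trifluoromethyl group, bonds to C2, the carbon with the hydrogen. N7, the nitrogen with the methyl group, bonds to C5, the carbon with the methylene group. What has to be broken? Nothing outright: C6-N8 and C2-C5 are each a triple bond on the left and a ring bond on the right. What is new on the right is a five-membered ring of N7, N8, C6, C2 and C5, a pyrazole whose two nitrogens are neutral as drawn. Both barriers are electronic energies in the gas phase, counted from the complex of the two partners, on geometries from B3LYP-D3(BJ)/def2-SVP. The barrier of this step: 8.8 kcal/mol at B3LYP-D3(BJ)/def2-SVP; 11.9 kcal/mol at ωB97M-V/def2-TZVP; the move, +3.1 kcal/mol. Computed alike, 121 steps of its class show a median move of +1.7 kcal/mol; eight of ten of those steps lie between +0.7 kcal/mol and +2.5 kcal/mol: this step lies over the upper end of that span. What carries over to a next step computed alike is the barrier at B3LYP-D3(BJ)/def2-SVP plus the class's median, with an allowance of 1.0 kcal/mol, as an estimate of the barrier at ωB97M-V/def2-TZVP: for eight of ten or more of the counted steps the allowance was enough. With nothing added this step's barriers at B3LYP-D3(BJ)/def2-SVP and at ωB97M-V/def2-TZVP lie 3.1 kcal/mol apart; adding the median gives 10.5 kcal/mol and leaves 1.4 kcal/mol: outside the allowance. This step is itself among the 121 steps counted.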